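Question: what is the barrier of this step, and how does its value depend on the kind of energy and the level that are quoted?

In `C[C:3]1(C)[CH:2]=[CH:4][CH:1]=[C:8](c2cccc(F)c2)[S:6]1`, C3 carries two methyl groups and is bonded to S6, while C8, the other ring neighbour of S6, carries a phenyl ring with a fluorine in the meta position. The step is drawn as `C[C:3]1(C)[CH:2]=[CH:4][CH:1]=[C:8](c2cccc(F)c2)[S:6]1>>C[C:3](C)=[CH:2]/[CH:4]=[CH:1]\[C:8](c1cccc(F)c1)=[S:6]`. S6-C3 breaks, C3-C2, C4-C1 and S6-C8 each rise to a double bond, and C2-C4 and C1-C8 each drop to a single bond. The step drawn here, read from left to right, is a six-electron ring opening of a 2H-thiopyran, in which the bond from sulfur to the saturated ring carbon breaks, to an open-chain thiocarbonyl compound with a cis middle double bond.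

The forecaster reasoned that the two methyl groups on C3 would weaken the bond being broken and stabilise the alkene that forms. It reasoned that the aryl group on C8 would conjugate with the new thiocarbonyl group and that the meta fluorine would have little influence. The forecaster judged the new carbon-sulfur double bond to be weak compared with the sigma bond it replaces. It concluded that the open form would lie above the closed ring and that the barrier would exceed that energy gap.

The first number needed is the height of the saddle point. What follows is electronic energy at ωB97M-V/def2-TZVP on geometries from B3LYP-D3(BJ)/def2-SVP in the gas phase, with each barrier counted from the reactant at its lowest located minimum, wherever nothing else is named. The calculation gives the step a barrier of 33.0 kcal/mol at ωB97M-V/def2-TZVP//B3LYP-D3(BJ)/def2-SVP in the gas phase, in electronic energy, above the reactant at its lowest located minimum. The blind forecast of 30.0 kcal/mol for the barrier in electronic energy above the reactant at its lowest located minimum at ωB97M-V/def2-TZVP//B3LYP-D3(BJ)/def2-SVP in the gas phase lies 3.0 kcal/mol under the calculated value.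

The kind of energy comes next, starting from that bare electronic energy. The first term beyond it brings a barrier of 31.6 kcal/mol at ωB97M-V/def2-TZVP//B3LYP-D3(BJ)/def2-SVP in the gas phase, in electronic energy with zero-point energy, above the reactant at its lowest located minimum. The enthalpy of activation is the difference in enthalpy between the saddle point and the reactant, the electronic energy with zero-point and thermal energy included. Thermal terms give a barrier of 31.7 kcal/mol at ωB97M-V/def2-TZVP//B3LYP-D3(BJ)/def2-SVP in the gas phase, in enthalpy, above the reactant at its lowest located minimum. The calculation then reaches a barrier of 31.2 kcal/mol at ωB97M-V/def2-TZVP//B3LYP-D3(BJ)/def2-SVP in the gas phase, in free energy (harmonic, 1 atm), above the reactant at its lowest located minimum. The treatment of the low modes gives a barrier of 31.3 kcal/mol at ωB97M-V/def2-TZVP//B3LYP-D3(BJ)/def2-SVP in the gas phase, in free energy (low modes after Grimme, 1 atm), above the reactant at its lowest located minimum. The standard state brings a barrier of 31.2 kcal/mol at ωB97M-V/def2-TZVP//B3LYP-D3(BJ)/def2-SVP in the gas phase, in free energy (harmonic, 1 M), above the reactant at its lowest located minimum and a barrier of 31.3 kcal/mol at ωB97M-V/def2-TZVP//B3LYP-D3(BJ)/def2-SVP in the gas phase, in free energy (low modes after Grimme, 1 M), above the reactant at its lowest located minimum.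

The level of theory is the other thing that can change while the geometries stay fixed. Side by side, the barrier in electronic energy above the reactant at its lowest located minimum in the gas phase, always with the saddle point and the minima on both sides as optimised at B3LYP-D3(BJ)/def2-SVP, comes to 25.3 kcal/mol at B3LYP-D3(BJ)/def2-SVP, 25.6 kcal/mol at B3LYP-D3(BJ)/def2-TZVP, 30.6 kcal/mol at M06-2X/6-311+G(d,p), 30.4 kcal/mol at ωB97X-D/6-311+G(d,p) and 33.0 kcal/mol at ωB97M-V/def2-TZVP. Each comparison can also be set against the level of the geometries themselves. Going from B3LYP-D3(BJ)/def2-SVP to B3LYP-D3(BJ)/def2-TZVP//B3LYP-D3(BJ)/def2-SVP, in electronic energy in the gas phase, moves the barrier, counted from the reactant at its lowest located minimum, by 0.3 kcal/mol: the two values count as about the same. Going from B3LYP-D3(BJ)/def2-SVP to M06-2X/6-311+G(d,p)//B3LYP-D3(BJ)/def2-SVP, in electronic energy in the gas phase, raises the barrier, counted from the reactant at its lowest located minimum, by 5.3 kcal/mol. Going from B3LYP-D3(BJ)/def2-SVP to ωB97X-D/6-311+G(d,p)//B3LYP-D3(BJ)/def2-SVP, in electronic energy in the gas phase, raises the barrier, counted from the reactant at its lowest located minimum, by 5.1 kcal/mol.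

The remaining question is where the step leads. The path shows a 16.4 kcal/mol reaction energy at B3LYP-D3(BJ)/def2-SVP in the gas phase, in electronic energy, between the minima at the two ends of the path. The step ends with a 21.9 kcal/mol reaction energy at ωB97M-V/def2-TZVP//B3LYP-D3(BJ)/def2-SVP in the gas phase, in electronic energy, between the minima at the two ends of the path. The calculation also finds a 20.3 kcal/mol reaction energy at ωB97M-V/def2-TZVP//B3LYP-D3(BJ)/def2-SVP in the gas phase, in electronic energy, between the reactant and the product, each at its lowest located minimum. As for the energy of the open form, the blind forecast of 11.0 kcal/mol for the reaction energy in electronic energy between the reactant and the product, each at its lowest located minimum at ωB97M-V/def2-TZVP//B3LYP-D3(BJ)/def2-SVP in the gas phase lies 9.3 kcal/mol under the calculated value.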